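What could the forecaster see, and what stayed hidden? It had the structures, the bonds that change, the level and the medium; every computed number stayed hidden from it. The step as drawn is `CC(=O)N[C@@]1(C)C[C@@H:3]2[CH:6]=[CH:8][C@H:5]1[C:1](=O)[O:9]2>>O=[C:1]=[O:9].CC(=O)N[C@@]1(C)C[CH:3]=[CH:6][CH:8]=[CH:5]1`. As drawn, from left to right, this step is a retro-Diels-Alder loss of carbon dioxide from the bicyclic adduct of a 2-pyrone and an alkene.

What does the drawing itself settle? C1 carries a carbonyl oxygen and is bonded to O9 and to C5, and O9 is bonded to C3. C3 and C5 are also joined through C6 and C8, which share the double bond of the reactant. On the other side, C3 reaches C5 through a methylene carbon and the quaternary carbon that bears the methyl and acetamido groups. In this step C5-C1 and C3-O9 break. O9-C1 rises to a double bond, and C1 and O9 leave as carbon dioxide. C6-C3 and C5-C8 rise to double bonds, while C8-C6 drops to a single bond. The six-membered carbon ring stays and ends as a cyclohexadiene.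

What should the transition state look like? The forecaster judged C3-O9 to be the more polar and the weaker of the two breaking bonds. It reasoned that the stiffer C5-C1 would have to be stretched further before it is effectively cleaved, and it expected that bond to stand at the longer distance. The forecaster assumed that cycloreversions of bridged lactones would need only moderate heating, and it inferred a barrier of matching height. The forecaster expected a step that releases energy; it reasoned that both bonds would still have to stretch substantially, and it concluded that the saddle point would sit centrally on the path.

Before any of this can be tested, the terms need fixing: the charges are IAO charges and the bond orders are of Wiberg's kind, in the IAO basis, at B3LYP-D3(BJ)/def2-SVP. Is the structure in question a genuine saddle point for this bond breaking? The optimised structure has a single imaginary frequency of 451i cm-1. Of the stretching of the two breaking bonds in the imaginary mode, C5-C1 makes up 54%.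

The next thing to ask is what each breaking bond measures at both places. The reactant has C5-C1 at 1.53 Å at the reactant end of the path, and the saddle point of the calculation has C5-C1 at 1.76 Å at the transition state. The forecast of 2.30 Å for C5-C1 is 0.54 Å longer than the calculated value. The carbon-oxygen bond needs the same two measurements. Its computed geometry has C3-O9 at 1.46 Å at the reactant end of the path, and then C3-O9 at 2.24 Å at the transition state. The forecast of 2.05 Å for C3-O9 is 0.19 Å shorter than the calculated value.

Lengths of different bonds are hard to compare directly, so what do the bond orders say? The computed structure has C5-C1 with a bond order of 0.62 and C3-O9 with a bond order of 0.24. The bonds that rearrange appear as C6-C3 with a bond order of 1.42, C5-C8 with a bond order of 1.25 and O9-C1 with a bond order of 1.54. The drawn double bond of the ring appears as C8-C6 with a bond order of 1.46. In terms of progress, C5-C1 stands at 34% of its change in bond order, and C3-O9 stands at 73% of its change in bond order. On average the two breaking bonds stand at 53% of their change in bond order. The blind forecast that the transition state would be central holds: the transition state is central. The path has a single stage, and along the path C3-O9 changes before C5-C1.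

That leaves the energies, and their terms need fixing as well: barriers are counted from the minimum at the reactant end of the path; unless something else is named they are given in enthalpy, in the gas phase, at ωB97M-V/def2-TZVP//B3LYP-D3(BJ)/def2-SVP. What is the balance of the whole step? The calculation arrives at a reaction energy in enthalpy between the minima at the two ends of the path at ωB97M-V/def2-TZVP//B3LYP-D3(BJ)/def2-SVP in the gas phase that comes to -5.0 kcal/mol. Does the surrounding medium matter? Going from the gas phase to a conductor-like polarizable continuum model of acetonitrile at B3LYP-D3(BJ)/def2-SVP, in electronic energy, lowers the barrier, counted from the minimum at the reactant end of the path, by 1.6 kcal/mol. Going from the gas phase to a conductor-like polarizable continuum model of toluene at B3LYP-D3(BJ)/def2-SVP, in electronic energy, moves the barrier, counted from the minimum at the reactant end of the path, by 0.8 kcal/mol, which counts as about the same.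

How high, then, is the barrier itself, and how much does the answer depend on the method? With the saddle point and the minima on both sides kept as optimised at B3LYP-D3(BJ)/def2-SVP, the barrier in enthalpy above the minimum at the reactant end of the path in the gas phase comes to 27.2 kcal/mol at B3LYP-D3(BJ)/def2-SVP, 34.4 kcal/mol at M06-2X/6-311+G(d,p), 34.9 kcal/mol at M06-2X/def2-TZVP, 31.1 kcal/mol at PBE0-D3(BJ)/def2-TZVP and 34.3 kcal/mol at ωB97M-V/def2-TZVP. The blind forecast of 31.0 kcal/mol for the barrier in enthalpy above the minimum at the reactant end of the path at ωB97M-V/def2-TZVP//B3LYP-D3(BJ)/def2-SVP in the gas phase lies 3.3 kcal/mol under the calculated value.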